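The question is how this step runs, bond by bond, and how high its barrier is: `[CH:4]#[N+:1][NH-:5].CCC[C:3]#[C:9]C>>CCC[c:3]1[nH:5][n:1][cH:4][c:9]1C`. Read off the drawing, C3 carries the propyl group and C9 the methyl group, and these two carbons are the ends of a triple bond. On the other molecule C4 carries one hydrogen and is triply bonded to N1, which bears a formal positive charge. N5 is bonded to N1, carries one hydrogen and bears a formal negative charge. Two bonds form, C4-C9 and N5-C3, and the ring that closes has five atoms: C3, N5, N1, C4 and C9. In that ring the methyl group stands on the carbon next to C4, and the propyl group on the carbon next to N5.

The step drawn here, read from left to right, is a 1,3-dipolar cycloaddition of a nitrile imine to an alkyne.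

Partner A is `[CH:4]#[N+:1][NH-:5]`, which bears N1, C4 and N5, and partner B is `C[C:9]#[C:3]CCC`, which bears C3 and C9.

The forecaster reasoned that C4 would be the more nucleophilic and more carbon-like end of partner A. It reasoned that with an unpolarized alkyne the carbon-carbon bond should run ahead of the carbon-nitrogen bond. The forecaster expected C4-C9 to be the shorter of the two forming bonds at the transition state and further along than N5-C3. The forecaster thought that alkyl groups on both ends of the triple bond would slow the addition somewhat. It expected the barrier above the complex of the two partners to show that slowing.

What does the saddle point look like? The calculation finds a single imaginary frequency of 395i cm-1, and along the path the bonds change in one stage. Its geometry has 2.29 Å for C4-C9 and 2.47 Å for N5-C3 at the transition state. The forecast of 2.25 Å for C4-C9 was 0.04 Å too short, which counts as a hit. For the second forming bond, the forecast of 2.45 Å for N5-C3 was 0.02 Å too short, which counts as a hit. The finished ring has C4-C9 at 1.42 Å at the product end of the path and N5-C3 at 1.36 Å.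

How far have the bonds come at the saddle point? Here the charges are IAO charges and the bond orders are of Wiberg's kind, in the IAO basis, at B3LYP-D3(BJ)/def2-SVP. The new bonds show C4-C9 with a bond order of 0.24 at the transition state and N5-C3 with a bond order of 0.18. The bonds of the two partners show N1-N5 with a bond order of 1.49, C4-N1 with a bond order of 2.11 and C9-C3 with a bond order of 2.56. C4-C9 has covered 18% of the way to its product bond order, and N5-C3 has covered 15% of the way to its product bond order. The two forming bonds have made 16% of their change in bond order on average, and this is an early transition state. The blind forecast that C4-C9 would be further along than N5-C3 at the transition state does not hold: C4-C9 and N5-C3 are about equally far along at the transition state.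

Does charge pass from one partner to the other? The saddle point has a net charge of 0.00 e on partner A at the transition state and a net charge of 0.00 e on partner B at the transition state. Which orbital pair lies closer? The gap from the HOMO of partner A to the LUMO of partner B at B3LYP-D3(BJ)/def2-SVP, 7.8 eV, is larger than the gap from the HOMO of partner B to the LUMO of partner A at B3LYP-D3(BJ)/def2-SVP, 6.1 eV.

Now the energies: here the level is ωB97M-V/def2-TZVP//B3LYP-D3(BJ)/def2-SVP in the gas phase, energies are told in free energy (harmonic, 1 M) and a barrier is measured from the complex of the two partners, save where something else is named. The climb from the complex comes out as a 21.0 kcal/mol barrier at ωB97M-V/def2-TZVP//B3LYP-D3(BJ)/def2-SVP in the gas phase, in free energy (harmonic, 1 M), above the complex of the two partners. The blind forecast of 22.0 kcal/mol for the barrier in free energy (harmonic, 1 M) above the complex of the two partners at ωB97M-V/def2-TZVP//B3LYP-D3(BJ)/def2-SVP in the gas phase was 1.0 kcal/mol too high, which counts as a hit.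

What does it cost to bend each partner into shape, and what comes back? The 11.4 kcal/mol of electronic energy to distort partner A, the 7.7 kcal/mol of electronic energy to distort partner B and the electronic interaction energy of -9.8 kcal/mol between them add up to the barrier of 9.3 kcal/mol in electronic energy above the separated molecules at B3LYP-D3(BJ)/def2-SVP in the gas phase.

Where does the step end? It ends in `CCCc1[nH]ncc1C`, with a reaction energy of -92.3 kcal/mol at ωB97M-V/def2-TZVP//B3LYP-D3(BJ)/def2-SVP in the gas phase, in free energy (harmonic, 1 M), between the minima at the two ends of the path.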